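`C[Se@@:4](=[O:7])[C:9](C)(C)[CH2:8]C(=O)C(F)(F)F`

Start with what hangs on the atoms that react. Se4 carries a methyl group and the oxygen O7, and it is bonded to C9. C9 carries two methyl groups besides its bonds to Se4 and C8. C8 is the next carbon along: it carries H8 and a carbonyl group, and the carbon of that carbonyl group bears a trifluoromethyl group. Counting along the bonds from O7 through Se4, C9 and C8 to H8 gives a chain of five atoms, with O7 at one end and H8 at the other.

The change as drawn is this: `C[Se@@:4](=[O:7])[C:9](C)(C)[CH2:8]C(=O)C(F)(F)F>>C[Se:4][OH:7].C[C:9](C)=[CH:8]C(=O)C(F)(F)F`. As drawn, from left to right, this step is a selenoxide syn elimination.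

Read the two sides against each other. H8 leaves C8 and ends up on O7, so H8-O7 is the new bond and H8-C8 breaks. C9-Se4 breaks as well, Se4-O7 drops to a single bond, and C8-C9 rises to a double bond. Selenium leaves with its methyl group and O7 as `C[Se]O`, and the carbon chain leaves as `CC(C)=CC(=O)C(F)(F)F`, still carrying its carbonyl group and its trifluoromethyl group.

For the energies, unless something else is named, barriers are counted from the minimum at the reactant end of the path and given in electronic energy, in the gas phase, at B3LYP-D3(BJ)/def2-SVP. For the bonds, the bond orders are of Wiberg's kind, in the IAO basis.

How high is the climb from `C[Se@@](=O)C(C)(C)CC(=O)C(F)(F)F`? The calculation gives a 6.1 kcal/mol barrier above the minimum at the reactant end of the path, in electronic energy at B3LYP-D3(BJ)/def2-SVP in the gas phase. A second method puts the same climb at a 10.6 kcal/mol barrier above the minimum at the reactant end of the path, in electronic energy at ωB97M-V/def2-TZVP//B3LYP-D3(BJ)/def2-SVP in the gas phase.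

Where does the transition state lie? The transition state comes at 17% of the stretch of the path in which the bonds change. The three forming and breaking bonds have made 35% of their change in bond order at the transition state, on average: by that measure (under 40% early, over 60% late) it is early; where it lies on the way, in per cent of the stretch, is another measure.

Which of H8-O7 and C9-Se4 is further along at the transition state? At the transition state, H8-O7 is further along than C9-Se4. At the transition state the shape is s-cis: the non-reacting carbonyl group on C8 has its oxygen on the same side of its bond to C8 as the forming double bond C8-C9.

Now watch H8 and the two atoms that hold it, C8 and O7. 25% of the way along the stretch of the path in which the bonds change, the electronic energy at B3LYP-D3(BJ)/def2-SVP in the gas phase lies 2.1 kcal/mol above the minimum at the reactant end of the path; H8-O7 measures 1.04 Å (bond order 0.67), H8-C8 measures 1.65 Å (0.19), C9-Se4 measures 2.24 Å (0.57).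

Then turn to Se4 and the carbon bonded to it, C9. 75% of the way along that stretch, the energy lies at -7.6 kcal/mol; H8-O7 measures 0.98 Å (bond order 0.81), H8-C8 measures 2.01 Å (0.06), C9-Se4 measures 2.78 Å (0.16). The point at 75% of that stretch is not the path's end: its energy stands 4.9 kcal/mol above the minimum at the product end of the path. For the whole step, the calculation arrives at a -12.5 kcal/mol reaction energy between the minima at the two ends of the path, in electronic energy at B3LYP-D3(BJ)/def2-SVP in the gas phase.

And do the bonds change together or one after the other? Along the path H8-C8 changes before C9-Se4, and along the path H8-C8 and H8-O7 change together. Along the path the bonds change in one stage.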